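The forecaster thought at once of a four-centre fragmentation when it saw `[H]/N=[CH:6]\[CH:8](O)/[C:4](=N\[H])[O:5]C`. We put the same drawing on the board. The reactant holds a methoxy oxygen O5 on C4, and C4 is bonded to C8, which bears the hydroxyl group and is bonded to C6. The products are `N=[C:4]=[CH:8]O` and `[H]/N=[CH:6]\[O:5]C`. Reading the two sides against each other, C6-O5 forms, C8-C6 breaks and C4-O5 breaks, and the reacting atoms O5, C4, C8 and C6 make a ring of four.

The forecaster reasoned that a ring of only four atoms offers no good orbital arrangement. It reasoned that the breaking of bonds would have to be paid for while the new carbon-oxygen bond gives back little, so the barrier should be high. The forecaster argued that the neighbouring groups would help somewhat. In the forecaster's view the nitrogen on C4 would support that carbon as the oxygen departs, and the hydroxyl oxygen on C8 would feed the carbon-carbon bond beside it. It reasoned that the imine nitrogen would make C6 open to attack by O5. The forecaster judged that the transition state would be central. It expected both breaking bonds to be stretched, and it expected the carbon-carbon bond to be stretched further than the carbon-oxygen bond.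

Now we look at the saddle point itself. For its geometry the calculation gives C6-O5 at 1.77 Å and C8-C6 at 1.66 Å and C4-O5 at 2.33 Å at the transition state. Before we ask how far each bond has come, a word on the measure: charges are IAO charges and bond orders are Wiberg bond orders in the IAO basis, at B3LYP-D3(BJ)/def2-SVP on the data set's geometries. On the two breaking bonds, the bond order of C4-O5 at the transition state, 0.13, is smaller than that of C8-C6, 0.74. The calculation also gives C6-O5 with a bond order of 0.48 at the transition state and C8-C4 with a bond order of 1.13. In shares of change, C4-O5 stands at 88% of its change in bond order, and C6-O5 stands at 46% of its change in bond order. For the carbon-carbon bond, C8-C6 stands at 23% of its change in bond order. Over the set, the three forming and breaking bonds have made 52% of their change in bond order on average, and the calculation gives a synchronicity of 0.66 at the transition state. The charges show O5 with a charge of -0.58 e at the transition state and C4 with a charge of 0.37 e.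

How high does this saddle point stand? For the energies we fix the convention: the level is B3LYP-D3/TZVP in the gas phase and the energies are given in electronic energy, unless something else is named; a barrier is counted from the reactant as the data set optimised it on its own. The energies are the RGD1 data set's own, at B3LYP-D3/TZVP; the set assigned the saddle point to this reaction with a trained classifier and reports no path followed from it at a DFT level; bond orders and charges are ours, at B3LYP-D3(BJ)/def2-SVP on the data set's geometries. The calculation gives an 88.8 kcal/mol barrier in electronic energy at B3LYP-D3/TZVP in the gas phase (above the reactant as the data set optimised it on its own). Between the two sides it gives a reaction energy of 43.3 kcal/mol in electronic energy at B3LYP-D3/TZVP in the gas phase (between the molecules of the two sides, each as the data set optimised it on its own). For the back reaction it gives a reverse barrier of 45.4 kcal/mol in electronic energy at B3LYP-D3/TZVP in the gas phase (above the separate products, each as the data set optimised it on its own).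

We go through the guesses one at a time. On the height: the blind forecast of 62.0 kcal/mol for the barrier in electronic energy at B3LYP-D3/TZVP in the gas phase (above the reactant as the data set optimised it on its own) came out 26.8 kcal/mol too low. On the place of the saddle point between the two sides: the blind forecast that the transition state would be central holds: this is a central transition state. On the carbon-carbon bond: the blind forecast of 2.05 Å for C8-C6 at the transition state came out 0.39 Å too long. On the carbon-oxygen bond that breaks: the forecast of 1.95 Å for C4-O5 came out 0.38 Å too short.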